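In `Br[C:6]#[N+:4][O-:5].C[C:3](c1ccc(Cl)cc1)=[CH2:8]>>C[C@:3]1(c2ccc(Cl)cc2)[O:5][N:4]=[C:6](Br)[CH2:8]1`, bromine sits on C6, C6 is triply bonded to N4, and N4 carries O5 with its negative charge. On the other partner, C3 bears a methyl group and a para-chlorophenyl ring, while C8 is a bare methylene end.

As drawn, from left to right, this step is a 1,3-dipolar cycloaddition of a nitrile oxide to an alkene.

Which bonds change? C6-C8 and O5-C3 form, C6-N4 drops to a double bond, and C8-C3 drops to a single bond. The product holds a five-membered ring of C3, O5, N4, C6 and C8.

What should this cost, judging by the structures alone? The forecaster reasoned that bending the nitrile oxide and pyramidalizing the alkene carbons would set the barrier. Bromine should lower the unoccupied orbital of the nitrile oxide, and the methyl and aryl groups should raise the occupied orbital of the alkene. The forecaster expected that pairing to help, but it expected some cost for oxygen approaching a carbon with two substituents. The forecaster judged that these effects would roughly offset. For the overall change, the forecaster reasoned that two pi bonds would give way to two sigma bonds. It expected that exchange to release energy, and it thought the lost conjugation of the aryl ring would cost a little.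

How high is the saddle point? For the energies from here on, unless the sentence names something else, read every energy as electronic energy at ωB97M-V/def2-TZVP on geometries from B3LYP-D3(BJ)/def2-SVP in the gas phase and every barrier as measured from the separated molecules. The calculation finds an 8.9 kcal/mol barrier at ωB97M-V/def2-TZVP//B3LYP-D3(BJ)/def2-SVP in the gas phase, in electronic energy, above the separated molecules. The blind forecast of 12.0 kcal/mol for the barrier in electronic energy above the separated molecules at ωB97M-V/def2-TZVP//B3LYP-D3(BJ)/def2-SVP in the gas phase proved 3.1 kcal/mol too high.

What happens once the nuclei count? Zero-point energy comes first, with a 9.3 kcal/mol barrier at ωB97M-V/def2-TZVP//B3LYP-D3(BJ)/def2-SVP in the gas phase, in electronic energy with zero-point energy, above the separated molecules. The barrier, counted from the separated molecules, moves by 0.4 kcal/mol when electronic energy with zero-point energy takes the place of electronic energy at B3LYP-D3(BJ)/def2-SVP in the gas phase: the two values count as about the same.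

The enthalpy of activation is the difference in enthalpy between the saddle point and the separated molecules, with vibrational, rotational and translational heat terms included. Here the figure is an 8.8 kcal/mol barrier at ωB97M-V/def2-TZVP//B3LYP-D3(BJ)/def2-SVP in the gas phase, in enthalpy, above the separated molecules. The barrier, counted from the separated molecules, moves by 0.1 kcal/mol when enthalpy takes the place of electronic energy at B3LYP-D3(BJ)/def2-SVP in the gas phase: the two values count as about the same.

And free energy? The next entry is a 21.2 kcal/mol barrier at ωB97M-V/def2-TZVP//B3LYP-D3(BJ)/def2-SVP in the gas phase, in free energy (harmonic, 1 atm), above the separated molecules. The barrier, counted from the separated molecules, rises by 12.3 kcal/mol when free energy (harmonic, 1 atm) takes the place of electronic energy at B3LYP-D3(BJ)/def2-SVP in the gas phase. Treating the low modes after Grimme gives a 21.6 kcal/mol barrier at ωB97M-V/def2-TZVP//B3LYP-D3(BJ)/def2-SVP in the gas phase, in free energy (low modes after Grimme, 1 atm), above the separated molecules.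

The standard state is the remaining choice. Harmonic modes give a 19.3 kcal/mol barrier at ωB97M-V/def2-TZVP//B3LYP-D3(BJ)/def2-SVP in the gas phase, in free energy (harmonic, 1 M), above the separated molecules. Low modes after Grimme give a 19.7 kcal/mol barrier at ωB97M-V/def2-TZVP//B3LYP-D3(BJ)/def2-SVP in the gas phase, in free energy (low modes after Grimme, 1 M), above the separated molecules.

Where does the step lead? The path ends with a reaction energy of -52.3 kcal/mol at ωB97M-V/def2-TZVP//B3LYP-D3(BJ)/def2-SVP in the gas phase, in electronic energy, between the minima at the two ends of the path. The geometry method itself gives a reaction energy of -42.3 kcal/mol at B3LYP-D3(BJ)/def2-SVP in the gas phase, in electronic energy, between the minima at the two ends of the path. The separate molecules show a reaction energy of -59.1 kcal/mol at ωB97M-V/def2-TZVP//B3LYP-D3(BJ)/def2-SVP in the gas phase, in electronic energy, between the separate, relaxed molecules of the two sides. The blind forecast of -45.0 kcal/mol for the reaction energy in electronic energy between the separate, relaxed molecules of the two sides at ωB97M-V/def2-TZVP//B3LYP-D3(BJ)/def2-SVP in the gas phase proved 14.1 kcal/mol too high.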